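Let us begin with what the forecaster could see, and what it could not. It could see the structures, the bonds that change, the level and the medium, and it could see no number from the calculation. You get the same view, so look at the reaction as drawn: `COCc1ccc[n:8]c1.C=C[CH2:7][Br:5]>>C=C[CH2:7][n+:8]1cccc(COC)c1.[Br-:5]`.

As drawn, from left to right, this step is a Menshutkin-type alkylation of an azine at nitrogen by an alkyl halide.

Partner A is `COCc1ccc[n:8]c1`, which bears N8, and partner B is `C=C[CH2:7][Br:5]`, which bears Br5 and C7.

Read the structures before anything else. Partner A has a six-membered ring with one nitrogen in it. That nitrogen is N8. The methoxymethyl group stands on a ring carbon, and one further ring carbon lies between that carbon and N8. In partner B, C7 is a methylene carbon that bears Br5 and a vinyl group. On the right of the arrow, N8 carries a formal positive charge and Br5 stands alone as a bromide anion. What must change? N8-C7 forms and C7-Br5 breaks.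

What would somebody make of this from the structures alone? The forecaster reasoned that N8 would attack C7 from the back and push Br5 out in one step. It reasoned that the vinyl group should ease that attack and bring the barrier beneath that of a plain primary alkyl bromide. The forecaster judged the methoxymethyl group to be innocuous, so N8 should be an essentially ordinary ring nitrogen, if slightly less nucleophilic. The forecaster argued that bromide should be a good leaving group and that the polar medium should favour the charge-separated transition state. Both bonds were expected to be partial at the transition state. The forecaster reasoned that the step should not be strongly downhill, so the transition state should sit centrally between the two ends. It guessed a figure for the barrier and a figure for each of the two lengths.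

Now you can turn to the calculation, and you start with the bond that breaks. How long is it at each point? The optimised structures have C7-Br5 measuring 2.01 Å at the reactant end of the path and C7-Br5 measuring 2.52 Å at the transition state. The forecast of 2.42 Å for C7-Br5 is 0.10 Å shorter than the calculated value and counts as a hit.

And what about the bond that forms? Here the optimised structures have N8-C7 measuring 1.49 Å at the product end of the path and N8-C7 measuring 2.32 Å at the transition state. The forecast of 2.10 Å for N8-C7 is 0.22 Å shorter than the calculated value.

Lengths are one way to look at a saddle point, and you need a second one. By bond order is meant the Wiberg bond order in the IAO basis, by charge the IAO charge, at B3LYP-D3(BJ)/ma-def2-SVP (with p functions on hydrogen). With those terms fixed, the saddle point has N8-C7 with a bond order of 0.23 at the transition state and C7-Br5 with a bond order of 0.44. How far has each bond come? N8-C7 stands at 25% of its change in bond order, and C7-Br5 stands at 52% of its change in bond order. On average the two forming and breaking bonds stand at 39% of their change in bond order. As for the position of the saddle point, the blind forecast that the transition state would be central does not hold: the saddle point is early.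

Where does the charge sit along the way? Take the three reacting atoms one at a time, and compare each with itself. For the nitrogen, the calculation has N8 with a charge of -0.33 e at the reactant end of the path and N8 with a charge of -0.21 e at the transition state. For the carbon between the two bonds, you find C7 with a charge of -0.24 e at the reactant end of the path and C7 with a charge of -0.10 e at the transition state. For the bromine, the two values are Br5 with a charge of -0.15 e at the reactant end of the path and Br5 with a charge of -0.62 e at the transition state. Now count by molecule and ask what has crossed between the partners. Partner A has given up 0.21 e of charge at the transition state, and partner B has taken up 0.21 e of charge at the transition state.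

That leaves the question of cost: how high is the climb to this structure? You need the convention for the energies now. Barriers are counted from the separated molecules; the geometries were optimised in that medium too; unless something else is named they are given in enthalpy, in a conductor-like polarizable continuum model of acetonitrile, at ωB97M-V/def2-TZVP//B3LYP-D3(BJ)/ma-def2-SVP (with p functions on hydrogen).

Begin with what each partner pays to take on its transition-state shape. The electronic distortion energy of partner A at B3LYP-D3(BJ)/ma-def2-SVP (with p functions on hydrogen) in a conductor-like polarizable continuum model of acetonitrile, 0.4 kcal/mol, is smaller than that of partner B, 13.3 kcal/mol. Next comes an electronic interaction energy of -7.1 kcal/mol between the two distorted partners at the transition state at B3LYP-D3(BJ)/ma-def2-SVP (with p functions on hydrogen) in a conductor-like polarizable continuum model of acetonitrile. Beside these terms stands a barrier of 6.7 kcal/mol in electronic energy above the separated molecules at B3LYP-D3(BJ)/ma-def2-SVP (with p functions on hydrogen) in a conductor-like polarizable continuum model of acetonitrile.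

What about the two ends of the step? Between the two sides of the reaction as drawn, the calculation gives a reaction energy of -15.5 kcal/mol in enthalpy between the separate, relaxed molecules of the two sides at ωB97M-V/def2-TZVP//B3LYP-D3(BJ)/ma-def2-SVP (with p functions on hydrogen) in a conductor-like polarizable continuum model of acetonitrile.

One figure remains, the one you have been waiting for. For the climb itself, the computed result is a barrier of 14.5 kcal/mol in enthalpy above the separated molecules at ωB97M-V/def2-TZVP//B3LYP-D3(BJ)/ma-def2-SVP (with p functions on hydrogen) in a conductor-like polarizable continuum model of acetonitrile. The blind forecast of 18.0 kcal/mol for the barrier in enthalpy above the separated molecules at ωB97M-V/def2-TZVP//B3LYP-D3(BJ)/ma-def2-SVP (with p functions on hydrogen) in a conductor-like polarizable continuum model of acetonitrile lies 3.5 kcal/mol over the calculated value.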